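The bonds to be made and broken stand in the reaction as drawn: `O[C@H]1[C@@H]2[C@]([C@](CCC3C(=O)O[C@@H](OC)C=3)([OH:4])[C@H](C)C1=O)(C)CCCC2(C)C.N(C)(C)c1cc[n+:8]([C:5](=O)C)cc1.O=C([O-:1])C(C)C>>C1C(C)(C)[C@@H]2[C@H](O)C(=O)[C@H]([C@]([O:4][C:5](=O)C)(CCC3=C[C@@H](OC3=O)OC)[C@@]2(C)CC1)C.[OH:1]C(C(C)C)=O.[n:8]1ccc(N(C)C)cc1`. O4-C5 forms and H4-O1 forms; C5-N8 breaks and O4-H4 breaks. In kind, the step is an acyl transfer from an acyl pyridinium ion to an alcohol, with a carboxylate taking the proton. O4 is the oxygen of a hydroxyl group on a ring carbon that bears no hydrogen: that carbon is bonded to the side chain, to a ring carbon bearing a methyl group and to a ring-fusion carbon bearing a methyl group. The substrate holds a second hydroxyl group, on the carbon next to the ketone carbon, and its bonds stay unchanged as drawn. C5 is the carbonyl carbon of the acetyl group and is attached to N8, the ring nitrogen of the pyridinium, which bears the formal positive charge. The dimethylamino group stands on the ring carbon opposite N8. O1 belongs to the isobutyrate, which bears the formal negative charge.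

At the saddle point, how long are O4-C5 and C5-N8? Does H4 stand nearer to O4 or to O1? The saddle point shows 1.90 Å for O4-C5 and 1.06 Å for H4-O1 and 1.55 Å for C5-N8 and 1.46 Å for O4-H4. For the bonds that break, the comparison is C5-N8 measuring 1.46 Å at the reactant end and O4-H4 measuring 1.01 Å at the path's reactant end. For the bonds that form, it is O4-C5 measuring 1.34 Å at the path's product end and H4-O1 measuring 1.01 Å at the product end.

What do the bond orders say of these same bonds? Here GFN2-xTB provided the Wiberg bond orders. The bonds being made show O4-C5 with a bond order of 0.41 at the saddle point and H4-O1 with a bond order of 0.65. The bonds that break show C5-N8 with a bond order of 0.79 and O4-H4 with a bond order of 0.17.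

How large is the barrier, and where does the step finish? OrbMol v2 (a neural network potential) supplied both geometries and energies. The potential was fitted to ωB97M-V/def2-TZVPD. Each electronic energy holds a correction from a small network taught on related steps at the potential's target DFT level. Throughout, gas-phase electronic energy is meant, counted from the minimum at the start of the path; at the start of the path the molecules lie together as a single complex. The calculation puts the step at a barrier that comes to 16.6 kcal/mol. For the step as a whole, the figure is a -12.9 kcal/mol reaction energy, between the minima at either end, the products lying together as one complex. Just one starting arrangement and conformer of the partners was followed. The electronic energies contain no zero-point energy, while a hydrogen moves in this step. A hydrogen bond that is not drawn joins the former H4 to N8 at the end. At the end of this path the pyridine has left the carbon; a shallow tetrahedral adduct on the way is not ruled out at the reference level.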